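How far along its path does the saddle point of the step `FC(F)(F)C(F)(F)[C:9](COC/[CH:6]=[CH:5]/[CH:8]=[CH2:1])=[CH2:4]>>FC(F)(F)C(F)(F)[C@:9]12COC[C@H:6]1[CH:5]=[CH:8][CH2:1][CH2:4]2` lie, and where does that stand among the steps of its class?

Two bonds have to be made, C1-C4 and C6-C9. C1-C8, C5-C6 and C4-C9 each drop to a single bond, and C8-C5 rises to a double bond. The step drawn here, read from left to right, is an intramolecular Diels-Alder reaction.

The reactant is one open-chain molecule that holds both reacting units. Its diene runs through C1, C8, C5 and C6, with double bonds at C1-C8 and C5-C6 joined by the single bond C8-C5, and the double bond C5-C6 is drawn trans. Its other reacting unit is the double bond C4-C9. The new bonds join the two ends of the diene to the two carbons of C4-C9: C1 goes to C4, and C6 goes to C9.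

C1 and C4 are bare methylene ends, each bearing two hydrogens and nothing else, so the new bond C1-C4 links two methylene ends. C5 and C8 each carry one hydrogen. C6 carries one hydrogen and a methylene group that leads to the ether oxygen. Another methylene group leads from that oxygen to C9, so the tether between C6 and C9 runs through three atoms. C9 has no hydrogen: besides the tether it bears the pentafluoroethyl group, directly on the reacting carbon.

The product has two rings that share the bond C6-C9. One is a six-membered carbocycle of C1, C4, C9, C6, C5 and C8, with its one double bond at C8-C5. The other is a five-membered ring of C6, C9, the two methylene carbons and the oxygen. C6 keeps its hydrogen, C9 keeps the pentafluoroethyl group, and both are stereocentres as drawn. The transition state of this path has the cis shape.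

At B3LYP-D3(BJ)/def2-SVP in the gas phase: electronic energies, counted from the minimum at the reactant end of the path; a bond's progress is the share made of its change in Wiberg bond order between the path's two ends. The step has a barrier of 16.1 kcal/mol and a reaction energy of -41.3 kcal/mol. The saddle point in numbers: C1-C4 2.19 Å (bond order 0.39) and C6-C9 2.35 Å (bond order 0.28). The 166 steps of its class, computed alike, have a median of 35% for how far the two forming bonds have come at the saddle point, and eight of ten lie between 33% and 38%; here it is 34% on the mean: this step lies at the lower edge of that span, within a point of its end. Of these steps the half with a reaction energy of -36.3 kcal/mol or under has its saddle points at a median of 34%, the other half at 37%: in this class the bonds have come less far at the saddle points of the more downhill steps; this step is of the more downhill half. Three classes computed alike, in the order of their median reaction energies, each with that median and with the median of how far the bonds have come at its saddle points: this step's class, 166 steps: -36.3 kcal/mol, 35%; a transfer of two hydrogens from formic acid to an imine, drawn as one step, 37 steps: -17.3 kcal/mol, 50%; a loss of carbon monoxide from a furan-2,3-dione to an alpha-oxoketene, 158 steps: +18.8 kcal/mol, 69%. A next step of this step's class has 3 points to allow for around the class's median: eight of ten or more of its steps keep within that; less far the more downhill that next step is.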